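Notes to self, on one saddle point at three levels. Structures as drawn: `C[C:9]([CH:5]=[CH2:7])=[CH2:1].Fc1cc(F)cc(C[CH:4]=[O:8])c1>>C[C:9]1=[CH:5][CH2:7][C@H:4](Cc2cc(F)cc(F)c2)[O:8][CH2:1]1`. The diene `[CH2:7]=[CH:5][C:9](=[CH2:1])C` has a methyl group on C9, and C9 stands between the methylene end C1 and C5, which holds one hydrogen and is double-bonded to the other methylene end, C7. The aldehyde `[O:8]=[CH:4]Cc1cc(F)cc(F)c1` has its carbonyl carbon at C4, which carries one hydrogen and a methylene linker to a benzene ring with two fluorine atoms; O8 is bonded to C4 alone.

As drawn, from left to right, this step is a hetero-Diels-Alder reaction of a diene with a heterodienophile.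

Reading the product `C[C:9]1=[CH:5][CH2:7][C@H:4](Cc2cc(F)cc(F)c2)[O:8][CH2:1]1`, two bonds form, C7-C4 and C1-O8, so a six-membered ring closes with O8 in it. C4-O8, C7-C5 and C9-C1 each drop to a single bond, and C5-C9 rises to a double bond. The methyl group stays on C9 and the methylene linker stays on C4.

At the saddle point the reacting atoms form a ring of six atoms, and the shape is exo. That saddle point and the minima on both sides were optimised at B3LYP-D3(BJ)/def2-SVP; every other level here is a single point on those geometries. How far does the barrier differ from level to level, and in which direction for each one? How far does the reaction energy differ?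

For the energies, what follows is electronic energy at B3LYP-D3(BJ)/def2-SVP in the gas phase, with each barrier counted from the separated molecules, wherever nothing else is named. Shifts come ahead of the barriers in these notes. Going from B3LYP-D3(BJ)/def2-SVP to PBE0-D3(BJ)/def2-SVP//B3LYP-D3(BJ)/def2-SVP, in electronic energy in the gas phase, lowers the barrier, counted from the separated molecules, by 1.8 kcal/mol. Now the second single point. Going from B3LYP-D3(BJ)/def2-SVP to ωB97M-V/def2-TZVP//B3LYP-D3(BJ)/def2-SVP, in electronic energy in the gas phase, raises the barrier, counted from the separated molecules, by 6.5 kcal/mol. Next the barriers themselves, in that same order of levels, opening with the geometry's own. Level after level on the same structures (the saddle point and the minima on both sides, from B3LYP-D3(BJ)/def2-SVP), the barrier in electronic energy above the separated molecules in the gas phase reads 19.2 kcal/mol at B3LYP-D3(BJ)/def2-SVP, 17.4 kcal/mol at PBE0-D3(BJ)/def2-SVP and 25.7 kcal/mol at ωB97M-V/def2-TZVP.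

Now the reaction energies, from the two separate reactants to the ring. For the whole step, the calculation gives a reaction energy of -29.8 kcal/mol in electronic energy between the separate, relaxed molecules of the two sides at B3LYP-D3(BJ)/def2-SVP in the gas phase. The next entry in my notes is a reaction energy of -38.5 kcal/mol in electronic energy between the separate, relaxed molecules of the two sides at PBE0-D3(BJ)/def2-SVP//B3LYP-D3(BJ)/def2-SVP in the gas phase. The third entry is a reaction energy of -30.0 kcal/mol in electronic energy between the separate, relaxed molecules of the two sides at ωB97M-V/def2-TZVP//B3LYP-D3(BJ)/def2-SVP in the gas phase.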